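The forecaster could see two drawn structures, the list of bonds that change, and the method and medium; no energy, no length and no bond order of the calculation was available to it. The reactant is `C/[N:4]=[N:9]/[C:3](C)=[O:2]`, an open chain in which a methyl group sits on N4, N4 is doubly bonded to N9, N9 is singly bonded to C3, and C3 carries both a methyl group and the carbonyl oxygen O2. The product is `C[n:4]1[o:2][c:3](C)[n:9]1`, a ring of four atoms made of N4, O2, C3 and N9. Read off the drawings, only one bond is new: N4-O2 forms. The remaining three ring bonds are present on both sides and change only in their order.

From these structures the forecaster reasoned that the two ends of the conjugated chain would have to rotate toward each other to join. It argued that a ring this small should force its angles below their preferred values. The forecaster judged that the new nitrogen-oxygen bond would be a weak one, and it thought that the lone pairs on the two atoms would repel each other. The forecaster concluded that the product should lie above the reactant in energy, and it inferred that the barrier should be of a corresponding height. It reasoned further that the transition state should look like the product, so it expected a late saddle point. The N4-O2 distance was expected to lie inside a nonbonded contact and still beyond the final bond length.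

The geometry comes before the energies. The optimised saddle point, in which the reacting atoms form a ring of four atoms, carries a single imaginary frequency of 557i cm-1, and the path runs in one stage. At that point the calculation finds N4-O2 measuring 1.93 Å at the transition state, to be set beside N4-O2 measuring 1.48 Å at the product end of the path. On this distance, the blind forecast of 1.80 Å for N4-O2 at the transition state was 0.13 Å too short, which counts as a hit.

How far has the electronic reorganisation come at the saddle point? A convention is needed here: by bond order is meant the Wiberg bond order in the IAO basis, by charge the IAO charge. The new bond shows an N4-O2 bond order of 0.54 at the transition state, and N4-O2 has covered 57% of the way to its product bond order. The other ring bonds stand at an N9-N4 bond order of 1.30, a C3-N9 bond order of 1.49 and a C3-O2 bond order of 1.32. The charges of the two joining atoms can be followed as well. The nitrogen end goes from N4 with a charge of -0.12 e at the reactant end of the path to N4 with a charge of 0.05 e at the transition state. The oxygen end goes from O2 with a charge of -0.38 e at the reactant end of the path to O2 with a charge of -0.40 e at the transition state. As to where on the path the saddle point lies, the blind forecast that the transition state would be late does not hold: this is a central transition state.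

The energies remain. Throughout, energies are given in electronic energy at B3LYP-D3(BJ)/def2-SVP in the gas phase, unless something else is named, and a barrier is counted from the minimum at the reactant end of the path. For the change from open chain to ring the computed result is a reaction energy of 38.1 kcal/mol in electronic energy between the minima at the two ends of the path at B3LYP-D3(BJ)/def2-SVP in the gas phase. Two further functionals were applied to the same geometries. One yields a 58.3 kcal/mol barrier in electronic energy above the minimum at the reactant end of the path at M06-2X/def2-TZVP//B3LYP-D3(BJ)/def2-SVP in the gas phase. The other yields a 55.0 kcal/mol barrier in electronic energy above the minimum at the reactant end of the path at ωB97M-V/def2-TZVP//B3LYP-D3(BJ)/def2-SVP in the gas phase. At the method of the geometry itself the closure meets a 52.7 kcal/mol barrier in electronic energy above the minimum at the reactant end of the path at B3LYP-D3(BJ)/def2-SVP in the gas phase. The blind forecast of 44.0 kcal/mol for the barrier in electronic energy above the minimum at the reactant end of the path at B3LYP-D3(BJ)/def2-SVP in the gas phase was 8.7 kcal/mol too low.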